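Notes to self on this one: `COC[C:9]1=[C:5](OC)[CH2:8][S:6](=O)(=O)[CH2:7]1>>COC[C:9]([C:5](OC)=[CH2:8])=[CH2:7].O=[S:6]=O`. C5 carries a methoxy group, its oxygen bonded straight to the ring carbon, and C9 carries a methoxymethyl group, joined through a methylene carbon. The two are joined by the ring double bond. C5 is also bonded to the methylene carbon C8 and C9 to the methylene carbon C7, each with two hydrogens and no other group. Both methylene carbons are bonded to S6, which closes a five-membered ring of four carbons and one sulfur and bears two doubly bonded oxygens. In the reaction C8-S6 and C7-S6 break in the same step, the ring opens at both sulfur bonds, and S6 leaves with its two oxygens as a separate molecule of sulfur dioxide. C8-C5 rises to a double bond, C9-C7 rises to a double bond, and C5-C9 drops to a single bond. The organic product is an open-chain diene with C8 and C7 as its two methylene ends. This reaction's class has a card (the numbers of one class's reactions, counted together), which rests on 34 reactions of our own computing; each is, as drawn, a cheletropic loss of sulfur dioxide from a 3-sulfolene to a diene; these reactions all start from a 3,4-disubstituted 3-sulfolene with a chloro, methoxy, methoxycarbonyl or trifluoromethyl group on a double-bond carbon of the ring; each holds 9 to 13 non-hydrogen atoms in all. Among the card's reactions the group on the other double-bond carbon changes. The level is ωB97M-V/def2-TZVP//B3LYP-D3(BJ)/def2-SVP in the gas phase, the energies are electronic, and a barrier counts from the minimum at the reactant end of the path. Eight of ten barriers of the card lie between 30.8 kcal/mol and 35.3 kcal/mol; the median is 33.9 kcal/mol. As an estimate for a member left out, the median of the others has a mean absolute error of 1.7 kcal/mol; for 68% of the members it lies within two kcal/mol. The other members' median gives this reaction 34.0 kcal/mol. For this reaction the calculation gives a barrier of 31.7 kcal/mol. Held against the range that eight in ten of the card's barriers fill, this barrier lies inside it. Estimate and calculation lie 2.3 kcal/mol apart, the estimate too high; on the mean the card errs by 1.7 kcal/mol, so this miss is the larger. Of the two breaking bonds the card counts, in each reaction, the shorter and the longer; at the saddle point, in eight of ten of the card's reactions the shorter breaking bond (C8-S6 here) measures between 2.07 Å and 2.23 Å; the card's estimate is 2.20 Å, the calculated length 2.08 Å; in eight of ten of the card's reactions the longer breaking bond (C7-S6 here) measures between 2.36 Å and 2.42 Å; the card's estimate is 2.40 Å, the calculated length 2.41 Å.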